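`O=[S:9]1(=O)[CH2:8][CH:4]=[CH:7][CH:10]=[C:6](Oc2ccccc2)[CH2:2]1`

In the reactant, the sulfonyl group at S9, with its two oxygen atoms, stands between two methylene groups, C8 and C2, and a phenoxy group stands on C6, the ring carbon next to C2: `O=[S:9]1(=O)[CH2:8][CH:4]=[CH:7][CH:10]=[C:6](Oc2ccccc2)[CH2:2]1>>O=[S:9]=O.c1ccc(O[C:6](/[CH:10]=[CH:7]\[CH:4]=[CH2:8])=[CH2:2])cc1`. As drawn, from left to right, this step is a cheletropic loss of sulfur dioxide from a 2,7-dihydrothiepine 1,1-dioxide to a hexa-1,3,5-triene whose middle double bond is cis along the chain. The seven-membered ring of `O=[S:9]1(=O)[CH2:8][CH:4]=[CH:7][CH:10]=[C:6](Oc2ccccc2)[CH2:2]1` runs S9, C8, C4, C7, C10, C6, C2 and back to S9. The molecule is a neutral cyclic sulfone, and neither it nor the products carry formal charges. C8 and C2 each carry two hydrogen atoms and are joined to sulfur by single bonds. C4-C7 and C10-C6 are the ring's two double bonds, and the single bond C7-C10 links them into a conjugated diene within the ring. C4, C7 and C10 each bear one hydrogen atom. C6 bears none: its third substituent is the oxygen of the phenoxy group, and that oxygen carries an unsubstituted phenyl ring. The two bonds that break are C8-S9 and C2-S9, and S9 departs with its two oxygen atoms as sulfur dioxide, `O=S=O`. The carbons remain as an open chain of six atoms from C8 to C2, `[CH2:8]=[CH:4]/[CH:7]=[CH:10]\[C:6](=[CH2:2])Oc1ccccc1`. In this chain, C8-C4, C7-C10 and C6-C2 each rise to a double bond, and C4-C7 and C10-C6 each drop to a single bond. C8 and C2 are now terminal methylene groups, and C6 carries the phenoxy group on its new double bond to C2. B3LYP-D3(BJ)/def2-SVP for energies, geometries and harmonic frequencies alike, an ideal gas at 298.15 K and 1 atm; in this class one molecule passes through the saddle point, and barriers count from the reactant at its lowest located minimum. Three terms lead from the electronic barrier to the free energy of activation: zero-point energy, thermal enthalpy, and minus the temperature times the entropy, each as a change. This step's barrier goes from 16.5 kcal/mol in electronic energy to 13.9 kcal/mol in free energy: by -2.6 kcal/mol. -0.8 kcal/mol is the entropy term by itself: translation and nearly all rotation of the single molecule carry through to the saddle point unchanged. Four in five of 109 counted steps of the class show a correction from -4.7 kcal/mol to -3.1 kcal/mol, median -4.0 kcal/mol; this step's correction lies over that range. For a further step of the class: its electronic barrier less 4.0 kcal/mol, margin 0.9 kcal/mol: enough in at least four of five counted steps. The rule's answer for this step is 12.5 kcal/mol, the calculated barrier 13.9 kcal/mol; they part by 1.4 kcal/mol: outside the margin. This step's electronic barrier is better taken from ωB97M-V/def2-TZVP, which on the same geometries gives 33.8 kcal/mol.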